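The step as drawn is `CO[C:5](=O)[C@@:2]1(C)[CH:3]=[CH:4][CH:9]=[C:8]1COC(C)=O>>CO[C:5](=O)[C@@:8]1(COC(C)=O)[C:2](C)=[CH:3][CH:4]=[CH:9]1`. C5-C8 forms. C5-C2 breaks. As drawn, from left to right, this step is a [1,5]-sigmatropic shift of an acyl group around a cyclopentadiene ring.

The reactant `CO[C:5](=O)[C@@:2]1(C)[CH:3]=[CH:4][CH:9]=[C:8]1COC(C)=O` has a five-membered carbon ring made up of C2, C3, C4, C9 and C8. C2 is the one saturated ring carbon. It is quaternary, with four carbon neighbours: the ring atoms C3 and C8, a methyl group, and C5, the carbonyl carbon of a methyl ester. The ring's two double bonds lie between C3 and C4 and between C8 and C9, and a single bond between C4 and C9 links them. C3, C4 and C9 each carry one hydrogen. C8 carries an acetoxymethyl group, a methylene carbon bound to the oxygen of an acetate. C2 and C8 are directly bonded in the ring, and they remain bonded in the product. The carbonyl oxygen and methoxy group on C5, the acetate and the methyl group on C2 all keep their bonds as drawn. In the same step as the exchange at C5, C2-C3 rises to a double bond and C9-C4 rises to a double bond, while C8-C9 drops to a single bond and C4-C3 drops to a single bond. In the product `CO[C:5](=O)[C@:8]1(COC(C)=O)[CH:9]=[CH:4][CH:3]=[C:2]1C`, C8 is the saturated quaternary ring carbon, bearing the ester group and the acetoxymethyl group, and C2, with its methyl group, is a doubly bonded ring carbon.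

B3LYP-D3(BJ)/def2-SVP, gas phase, for energies, geometries and harmonic frequencies alike; in this class one molecule passes through the saddle point, and both barriers count from the reactant at its lowest located minimum. Added here is the change in zero-point energy, the energy that a molecule's vibrations keep even at absolute zero. In electronic energy 32.0 kcal/mol, with zero-point energy 30.5 kcal/mol: this reaction's correction comes to -1.5 kcal/mol. 145 reactions counted for the class: a median correction of -1.0 kcal/mol, four in five between -1.5 kcal/mol and -0.8 kcal/mol. What to try on a further reaction of the class: take off 1.0 kcal/mol, allow a margin of 0.5 kcal/mol; at least four cases in five stayed inside that. Here: 32.0 kcal/mol less 1.0 kcal/mol leaves 31.0 kcal/mol, against 30.5 kcal/mol computed: 0.5 kcal/mol apart, inside the margin.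

How often such an estimate holds was counted on some computed cases of the class; for further cases it may hold less often.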